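`FC(F)(F)c1cccc([N:1]=[N+:5]=[N-:7])c1.COC(=O)C[C:4]#[CH:9]>>COC(=O)C[c:4]1[n:1](-c2cccc(C(F)(F)F)c2)[n:5][n:7][cH:9]1`

`N#CC[N:1]=[N+:5]=[N-:7].COC(=O)C[C:4]#[CH:9]>>COC(=O)C[c:4]1[n:1](CC#N)[n:5][n:7][cH:9]1`

As drawn, from left to right, either reaction is a 1,3-dipolar cycloaddition of an azide to an alkyne.

The single change between the two structures is the group on N1: the 3-(trifluoromethyl)phenyl member carries there a benzene ring with a trifluoromethyl group meta to the ring carbon bonded to N1, and the cyanomethyl member carries a methylene whose other substituent is a cyano group. In each member this group stands directly on a reacting atom: N1 is one end of the new bond N1-C4. Each azide is a chain of three nitrogens, N1, N5 and N7, drawn with a positive formal charge on the middle atom N5 and a negative one on the terminal atom N7. The partner in both reactions is one terminal alkyne: a triple bond joins C4 and C9, C9 bears a hydrogen, and C4 bears a methylene linked to the carbonyl carbon of a methyl ester. Two bonds form, N1-C4 and N7-C9, and none breaks as drawn. Each product is a neutral triazole, a ring of five atoms with three adjacent nitrogens. In it the group from the azide stays on N1, the methylene with its ester stands on the neighbouring atom C4, and C9 keeps its hydrogen.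

Two barriers that lie 1.0 kcal/mol or less apart count as too close to call; the barriers are given in electronic energy, all of them at B3LYP-D3(BJ)/def2-SVP; the zero of both barriers is the separated molecules; the energies in both media rest on the geometries optimised in the gas phase.

The barriers in the gas phase are 8.6 kcal/mol for the 3-(trifluoromethyl)phenyl member and 8.7 kcal/mol for the cyanomethyl member: the two lie 0.1 kcal/mol apart, too close to call.

For the 3-(trifluoromethyl)phenyl member the barrier in a conductor-like polarizable continuum model of acetonitrile is 11.4 kcal/mol, for the cyanomethyl member it is 13.3 kcal/mol: the two lie 1.9 kcal/mol apart, and the 3-(trifluoromethyl)phenyl member has the lower barrier.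

With the change of medium the 3-(trifluoromethyl)phenyl member's barrier moves by +2.8 kcal/mol and the cyanomethyl member's by +4.6 kcal/mol; the gap, the cyanomethyl member's barrier less the 3-(trifluoromethyl)phenyl member's, goes from +0.1 kcal/mol to +1.9 kcal/mol: a move of 1.8 kcal/mol.

Taking the counted pairs of the class together, 697 pairs of 504 reactions, by size, the median move is 2.0 kcal/mol for a barrier and 0.3 kcal/mol for a gap, and eight gaps of ten move by 0.9 kcal/mol or less; where the gap is called in the gas phase, in 370 pairs, the order holds in the conductor-like model of acetonitrile in 303, turns in none and is too close to call in 67; this pair is among those counted.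

For a further pair of this class, the gap in the conductor-like model of acetonitrile is estimated as the gap in the gas phase, plus or minus 0.9 kcal/mol in eight cases of ten; a single barrier is another matter: its median move, 2.0 kcal/mol, is at least twice the gap's, 0.3 kcal/mol; what is counted is what the change of medium does to a pair's gap, not the error of the continuum model.

Worked on this pair: a move of 1.8 kcal/mol, beyond the allowance of 0.9 kcal/mol; and an order that cannot be called in the gas phase is called in the conductor-like model of acetonitrile: the lower barrier is the 3-(trifluoromethyl)phenyl member's.

How often such an estimate holds was counted on some computed cases of the class; for further cases it may hold less often.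

B3LYP-D3(BJ)/def2-SVP puts the gas-phase barriers too low: on the same geometries ωB97M-V/def2-TZVP gives 16.0 kcal/mol for the 3-(trifluoromethyl)phenyl member and 15.7 kcal/mol for the cyanomethyl member.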